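In the step `C[C:2]1(C)[C:4](=O)[CH2:7][CH2:1]1>>C[C:2](C)=[CH2:1].O=[C:4]=[CH2:7]`, what becomes of the bonds C2-C4, C1-C7, C2-C1 and C7-C4, and how high is the barrier? The steps classed with this one are steps that start from one molecule, taken from two public data sets and computed anew; they share one pattern of bonds with it: two carbon-carbon bonds break and two carbon-carbon single bonds become double bonds. For the class it counts which bonds change and which of them share an atom, nothing else in the molecule; no member has more than 10 non-hydrogen atoms.

C2-C4 and C1-C7 break, and these two bonds lie opposite each other in the ring, sharing no atom. C2-C1 rises to a double bond, and C7-C4 rises to a double bond. The reactant `C[C:2]1(C)[CH2:1][CH2:7][C:4]1=O` is a cyclobutanone, a four-membered ring of C1, C2, C4 and C7. C4 is the carbonyl carbon, with the oxygen on it and C2 and C7 as its ring neighbours. C2 is a quaternary carbon bearing two methyl groups, and its ring neighbours are C4 and C1. C1 and C7 are ring methylene carbons with two hydrogens each, bonded to one another. At the saddle point the reacting atoms form a ring of four atoms. One molecule gives two. In isobutene `[CH2:1]=[C:2](C)C`, C2 is an alkene carbon and C1 a terminal methylene end. In ketene `[CH2:7]=[C:4]=O`, C4 carries double bonds to both the oxygen and C7, and C7 is a terminal methylene end.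

On geometries from B3LYP-D3(BJ)/def2-SVP throughout: electronic energies in the gas phase, with barriers from the minimum at the reactant end of the path. At B3LYP-D3(BJ)/def2-SVP this step's barrier is 52.5 kcal/mol, at ωB97M-V/def2-TZVP 57.1 kcal/mol: a move by +4.6 kcal/mol. In its class, 67 steps computed alike, the same change comes to +4.6 kcal/mol in the median and to between +2.3 kcal/mol and +6.7 kcal/mol in eight of ten: this step lies inside that span. For a next step of this class computed alike, add the class's median to its barrier at B3LYP-D3(BJ)/def2-SVP and allow 2.3 kcal/mol either way for the barrier at ωB97M-V/def2-TZVP: of the steps counted, eight of ten or more bear that out. On this step itself the barrier at B3LYP-D3(BJ)/def2-SVP lies 4.6 kcal/mol from the one at ωB97M-V/def2-TZVP; the median added brings it to 57.1 kcal/mol, 0.0 kcal/mol away: within the allowance. This step belongs to the 67 steps counted.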